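`C[CH:4]=[N+:5]=[N-:2].CN(C)[CH:8]=[CH2:3]`

Five atoms carry all the change at the saddle point: C4, N5 and N2 of `CC=[N+]=[N-]`, and C8 and C3 of `C=CN(C)C`, arranged as a ring of five reacting atoms. The whole step is `C[CH:4]=[N+:5]=[N-:2].CN(C)[CH:8]=[CH2:3]>>CN(C)[C@H:8]1[N:2]=[N:5][C@@H:4](C)[CH2:3]1`.

Which bonds must be made? C4 bears a methyl group and is one end of the three-atom unit; N2, with its formal negative charge, is the other end. C3 is the methylene end of the alkene, and C8 holds the dimethylamino group. C4-C3 forms and N2-C8 forms. In the drawing C4-N5 drops to a single bond, and C3-C8 drops to a single bond. The product `C[C@H]1C[C@@H](N(C)C)N=N1` is a ring with a nitrogen-nitrogen double bond.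

At which level were the structures found? The saddle point and the minima on both sides were optimised at B3LYP-D3(BJ)/def2-SVP, and every other level named below is a single point on those structures.

How is an energy counted here? As a convention, energies are given in electronic energy at B3LYP-D3(BJ)/def2-SVP in the gas phase, unless something else is named, and a barrier is counted from the separated molecules.

How high is the climb at each of the three levels? In the calculation, keeping the structures of the saddle point and of the minima on both sides as B3LYP-D3(BJ)/def2-SVP gave them, the barrier in electronic energy above the separated molecules in the gas phase is 13.3 kcal/mol at B3LYP-D3(BJ)/def2-SVP, 20.7 kcal/mol at B3LYP/def2-SVP and 16.8 kcal/mol at ωB97X-D/def2-SVP.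

What does the step give back once both bonds are closed? The geometry's own level yields a reaction energy in electronic energy between the separate, relaxed molecules of the two sides at B3LYP-D3(BJ)/def2-SVP in the gas phase that comes to -31.0 kcal/mol. With the dispersion term left out, the computed value is a reaction energy in electronic energy between the separate, relaxed molecules of the two sides at B3LYP/def2-SVP//B3LYP-D3(BJ)/def2-SVP in the gas phase that comes to -24.6 kcal/mol. The third level has a reaction energy in electronic energy between the separate, relaxed molecules of the two sides at ωB97X-D/def2-SVP//B3LYP-D3(BJ)/def2-SVP in the gas phase that comes to -38.3 kcal/mol.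

What is the share of the dispersion term in the barrier? Here at B3LYP-D3(BJ)/def2-SVP, in electronic energy, the D3(BJ) dispersion term lowers the barrier, counted from the separated molecules, by 7.3 kcal/mol.

How does the third level stand against the geometry's own? For this saddle point, set against B3LYP-D3(BJ)/def2-SVP, ωB97X-D/def2-SVP//B3LYP-D3(BJ)/def2-SVP raises the barrier, counted from the separated molecules, by 3.4 kcal/mol, both in electronic energy in the gas phase.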